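Let us start with what is on the board: `CC(=O)/[CH:1]=[N+:2](/C)[O-:7].CC/[CH:9]=[CH:5]/C>>CC[C@@H:9]1[C@@H:1](C(C)=O)[N:2](C)[O:7][C@H:5]1C`. C1 carries an acetyl group and a hydrogen and is double-bonded to N2. N2 bears a positive formal charge, a methyl group and O7, and O7 bears a negative formal charge. On the other partner, C9 carries an ethyl group, C5 carries a methyl group, and the two share a double bond. C1-C9 and O7-C5 are the new bonds, while C1-N2 and C9-C5 each drop to a single bond. The product closes a five-membered ring of C9, C1, N2, O7 and C5.

The step drawn here, read from left to right, is a 1,3-dipolar cycloaddition of a nitrone to an alkene.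

The forecaster reasoned that the acetyl group would lower the nitrone's empty orbital and make C1 more electrophilic. The forecaster judged the alkene a simple dialkyl olefin with no activating group, so the electronic match should be only modest. Alkyl groups on both alkene carbons should also add a cost at the forming bonds. The forecaster reasoned that two strong sigma bonds would replace weaker pi bonds, so the step should release energy. The new ring and the lost conjugation between the acetyl group and the nitrone were expected to give some of that back.

Now we ask how high the pass is, and first we fix our terms: the setting, unless another is named: electronic energy, ωB97M-V/def2-TZVP//B3LYP-D3(BJ)/def2-SVP, the gas phase, with a barrier measured from the separated molecules. For the saddle point, the calculation gives a 14.0 kcal/mol barrier above the separated molecules, in electronic energy at ωB97M-V/def2-TZVP//B3LYP-D3(BJ)/def2-SVP in the gas phase. The blind forecast of 18.0 kcal/mol for the barrier in electronic energy above the separated molecules at ωB97M-V/def2-TZVP//B3LYP-D3(BJ)/def2-SVP in the gas phase came out 4.0 kcal/mol too high.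

Let us walk through the kinds of energy. Zero-point energy goes in next, and we write a 15.3 kcal/mol barrier above the separated molecules, in electronic energy with zero-point energy at ωB97M-V/def2-TZVP//B3LYP-D3(BJ)/def2-SVP in the gas phase. Enthalpy gives a 14.7 kcal/mol barrier above the separated molecules, in enthalpy at ωB97M-V/def2-TZVP//B3LYP-D3(BJ)/def2-SVP in the gas phase. Free energy puts a 28.4 kcal/mol barrier above the separated molecules, in free energy (harmonic, 1 atm) at ωB97M-V/def2-TZVP//B3LYP-D3(BJ)/def2-SVP in the gas phase on the board.

One more refinement concerns the soft vibrations: each vibration's entropy is taken between that of a harmonic oscillator and that of a free rotor, the softer the vibration the closer to the rotor, while every other term stays harmonic. With that treatment we have a 29.0 kcal/mol barrier above the separated molecules, in free energy (low modes after Grimme, 1 atm) at ωB97M-V/def2-TZVP//B3LYP-D3(BJ)/def2-SVP in the gas phase. Now we change the standard state, and the same treatment gives a 27.1 kcal/mol barrier above the separated molecules, in free energy (low modes after Grimme, 1 M) at ωB97M-V/def2-TZVP//B3LYP-D3(BJ)/def2-SVP in the gas phase.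

Next we keep the structures and vary the method: one set of structures, the saddle point and the minima on both sides as optimised at B3LYP-D3(BJ)/def2-SVP, gives a barrier in electronic energy above the separated molecules in the gas phase of 9.8 kcal/mol at B3LYP-D3(BJ)/def2-SVP, 20.3 kcal/mol at B3LYP/6-31G(d), 8.9 kcal/mol at PBE0-D3(BJ)/def2-SVP, 13.8 kcal/mol at ωB97X-D/6-311+G(d,p) and 14.0 kcal/mol at ωB97M-V/def2-TZVP.

Last, we wrap the system in a continuum. First, at B3LYP-D3(BJ)/def2-SVP, in electronic energy, the SMD (solvation model based on density) continuum model of acetonitrile in place of the gas phase raises the barrier, counted from the separated molecules, by 2.8 kcal/mol. Changing the medium, at B3LYP-D3(BJ)/def2-SVP, in electronic energy, the SMD (solvation model based on density) continuum model of toluene in place of the gas phase raises the barrier, counted from the separated molecules, by 2.5 kcal/mol.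

Now we see where the step leads. The step has a reaction energy of -29.0 kcal/mol between the minima at the two ends of the path, in electronic energy at ωB97M-V/def2-TZVP//B3LYP-D3(BJ)/def2-SVP in the gas phase. The calculation then gives a reaction energy of -34.9 kcal/mol between the separate, relaxed molecules of the two sides, in electronic energy at ωB97M-V/def2-TZVP//B3LYP-D3(BJ)/def2-SVP in the gas phase. The blind forecast of -25.0 kcal/mol for the reaction energy in electronic energy between the separate, relaxed molecules of the two sides at ωB97M-V/def2-TZVP//B3LYP-D3(BJ)/def2-SVP in the gas phase came out 9.9 kcal/mol too high.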